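The bonds to make and break stand in the drawing, `C[C:3]1=[CH:1]CC[CH:2]=[CH:8]1.CNC(=O)[CH:6]=[CH2:5]>>CNC(=O)[C@H:6]1[C@@H:1]2CC[C@@H:2]([CH:8]=[C:3]2C)[CH2:5]1`: C1-C6 forms, and C2-C5 forms. No atom leaves. C1-C3 drops to a single bond, C8-C2 drops to a single bond, and C6-C5 drops to a single bond. C3-C8 rises to a double bond. That is my bookkeeping, and I commit to it. C3 keeps its methyl group, C6 keeps the methylcarbamoyl group, and C5 is the methylene end. The two methylene carbons between C1 and C2 stay as they are. The step drawn here, read from left to right, is a Diels-Alder reaction.

Now the geometry. The saddle point and the minima on both sides were optimised at B3LYP-D3(BJ)/def2-SVP, and every other level in my list is a single point on those geometries. At the saddle point the reacting atoms form a ring of six atoms, and the transition state is endo. Two questions are open. How high is the barrier? How far does that number differ from one level to the next? I take the levels in turn and write each one down before I open the next.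

I need a baseline. Unless something else is named, barriers are counted from the separated molecules and given in electronic energy, in the gas phase, at B3LYP-D3(BJ)/def2-SVP. The calculation gives a 9.9 kcal/mol barrier in electronic energy above the separated molecules at B3LYP-D3(BJ)/def2-SVP in the gas phase. For the whole step I note a -38.7 kcal/mol reaction energy in electronic energy between the separate, relaxed molecules of the two sides at B3LYP-D3(BJ)/def2-SVP in the gas phase.

Next I keep the basis set and take B3LYP/def2-SVP. The computed climb comes out as a 22.5 kcal/mol barrier in electronic energy above the separated molecules at B3LYP/def2-SVP//B3LYP-D3(BJ)/def2-SVP in the gas phase. Across the step I write down a -27.6 kcal/mol reaction energy in electronic energy between the separate, relaxed molecules of the two sides at B3LYP/def2-SVP//B3LYP-D3(BJ)/def2-SVP in the gas phase. From B3LYP-D3(BJ)/def2-SVP to B3LYP/def2-SVP//B3LYP-D3(BJ)/def2-SVP the barrier, counted from the separated molecules, rises by 12.6 kcal/mol; both barriers are in electronic energy in the gas phase.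

Now the basis set changes, with B3LYP-D3(BJ)/6-31G(d). The step costs a 10.1 kcal/mol barrier in electronic energy above the separated molecules at B3LYP-D3(BJ)/6-31G(d)//B3LYP-D3(BJ)/def2-SVP in the gas phase. The two sides stand at a -38.7 kcal/mol reaction energy in electronic energy between the separate, relaxed molecules of the two sides at B3LYP-D3(BJ)/6-31G(d)//B3LYP-D3(BJ)/def2-SVP in the gas phase. From B3LYP-D3(BJ)/def2-SVP to B3LYP-D3(BJ)/6-31G(d)//B3LYP-D3(BJ)/def2-SVP the barrier, counted from the separated molecules, moves by 0.2 kcal/mol: the two values count as about the same; both barriers are in electronic energy in the gas phase.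

On to another functional, PBE0-D3(BJ)/def2-SVP. Here the climb is an 8.4 kcal/mol barrier in electronic energy above the separated molecules at PBE0-D3(BJ)/def2-SVP//B3LYP-D3(BJ)/def2-SVP in the gas phase. Beside it goes a -48.9 kcal/mol reaction energy in electronic energy between the separate, relaxed molecules of the two sides at PBE0-D3(BJ)/def2-SVP//B3LYP-D3(BJ)/def2-SVP in the gas phase. From B3LYP-D3(BJ)/def2-SVP to PBE0-D3(BJ)/def2-SVP//B3LYP-D3(BJ)/def2-SVP the barrier, counted from the separated molecules, falls by 1.5 kcal/mol; both barriers are in electronic energy in the gas phase.

I stay with that name and open the other basis set, PBE0-D3(BJ)/def2-TZVP. In the calculation the step needs a 12.4 kcal/mol barrier in electronic energy above the separated molecules at PBE0-D3(BJ)/def2-TZVP//B3LYP-D3(BJ)/def2-SVP in the gas phase. For the two sides I record a -42.6 kcal/mol reaction energy in electronic energy between the separate, relaxed molecules of the two sides at PBE0-D3(BJ)/def2-TZVP//B3LYP-D3(BJ)/def2-SVP in the gas phase. From B3LYP-D3(BJ)/def2-SVP to PBE0-D3(BJ)/def2-TZVP//B3LYP-D3(BJ)/def2-SVP the barrier, counted from the separated molecules, rises by 2.5 kcal/mol; both barriers are in electronic energy in the gas phase.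

One level remains, ωB97M-V/def2-TZVP. The climb now reads as a 17.7 kcal/mol barrier in electronic energy above the separated molecules at ωB97M-V/def2-TZVP//B3LYP-D3(BJ)/def2-SVP in the gas phase. The step as a whole comes with a -39.9 kcal/mol reaction energy in electronic energy between the separate, relaxed molecules of the two sides at ωB97M-V/def2-TZVP//B3LYP-D3(BJ)/def2-SVP in the gas phase. From B3LYP-D3(BJ)/def2-SVP to ωB97M-V/def2-TZVP//B3LYP-D3(BJ)/def2-SVP the barrier, counted from the separated molecules, rises by 7.8 kcal/mol; both barriers are in electronic energy in the gas phase.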